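What exactly changes between these two structures, atom by atom?

Start with what sits on the reacting atoms in the drawing: `C[Si](C)(C)C/[CH:5]=[O+:6]/[BH3-:9]>>C[Si](C)(C)C[CH2:5][O:6][BH2:9]`. The step drawn here, read from left to right, is a hydride shift from boron to carbon in the Lewis adduct of a borane and a carbonyl compound.

On the left, C5 is the carbonyl carbon of the adduct. It bears one hydrogen and a methylene group, and that methylene group carries a trimethylsilyl group. C5 is double-bonded to O6, which has a formal positive charge and a single bond to B9. B9 has a formal negative charge and three hydrogens, one of them H9. In the step, H9 passes from B9 to C5: the B9-H9 bond breaks and the H9-C5 bond forms. C5-O6 drops to a single bond. The product is an alkoxyborane with no formal charges: O6 links C5 to B9, C5 bears two hydrogens and the methylene group, and B9 bears two hydrogens.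

Every structure stays as optimised in the gas phase; a solvent model changes the energy alone; as its zero a barrier has the reactant at its lowest located minimum; the level is B3LYP-D3(BJ)/def2-SVP throughout, and the kind of energy is electronic. This step's barrier stands at 15.9 kcal/mol in the gas phase and at 18.9 kcal/mol in a conductor-like polarizable continuum model of acetonitrile, and the shift is +3.0 kcal/mol. Among the steps counted for the class, 257 in all, eight of ten shifts lie from +2.0 kcal/mol to +3.4 kcal/mol, around a median of +2.8 kcal/mol; this step belongs to those counted and lies within that span. Should a further step of the class come up, to get the barrier in the conductor-like model of acetonitrile, add 2.8 kcal/mol to the one in the gas phase; the margin that goes with the estimate is 0.8 kcal/mol, the farthest that the span runs from its median; the margin is on the shift alone, not on how true the continuum model is. Worked through for this step, 15.9 kcal/mol plus 2.8 kcal/mol equals 18.7 kcal/mol; in the conductor-like model of acetonitrile the calculation finds 18.9 kcal/mol; the two lie 0.2 kcal/mol apart, inside the margin; the barrier in the gas phase, left as it is, lies 3.0 kcal/mol from the value computed in the conductor-like model of acetonitrile.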